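`COC(=O)[N-:2]/[N+:4](C)=[N:1]/C.CS[C:3]#[C:7]C>>COC(=O)[N:2]1[N:4](C)[N:1](C)[C:3](SC)=[C:7]1C`

`C/[N:1]=[N+:4](\C)[N-:2]C(=O)C(F)(F)F.CS[C:3]#[C:7]C>>CS[C:3]1=[C:7](C)[N:2](C(=O)C(F)(F)F)[N:4](C)[N:1]1C`

The two reactions shown share their class: either one, taken from left to right as drawn, is a 1,3-dipolar cycloaddition of an azimine to an alkyne.

The methoxycarbonyl member and the trifluoroacetyl member have the same alkyne on the left-hand side, with a methylthio group on C3 and a methyl group on C7, and their azimines share a chain of three nitrogen atoms, N1, N4 and N2, with a methyl group on N1 and another on N4. On the left-hand side of each reaction, the azimine and the alkyne stand as two separate molecules, and the chain is drawn with a double bond N1-N4, a positive formal charge on N4 and a negative formal charge on N2. On the right-hand side of each stands one molecule, with a ring of five atoms running N2, N4, N1, C3, C7. The right-hand side has two bonds that the left-hand side lacks: N1-C3 forms, and N2-C7 forms. N1-N4 drops to a single bond, the triple bond C3-C7 is a double bond in the ring, and the two formal charges are gone.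

The one changed group stands on N2: a methoxycarbonyl group in the methoxycarbonyl member, a trifluoroacetyl group in the trifluoroacetyl member. Its carbonyl carbon is bonded directly to N2, an atom with a new bond. On the left-hand side, N2 is the negatively charged end of the chain; on the right-hand side, it is the ring atom between C7 and N4. The part in which the two groups differ, methoxy in one and trifluoromethyl in the other, is bonded to that carbonyl carbon, two bonds from N2.

A reaction energy is, for both members, the difference between the separate, relaxed molecules of the two sides, left-hand side subtracted from right-hand side; lower means more negative or less positive, and a lower member is named only where the two differ by more than 1.0 kcal/mol; neither the level nor the medium changes: each number is a reaction energy at B3LYP-D3(BJ)/def2-SVP in the gas phase; structures are not part of the comparison: reactants and products are those of B3LYP-D3(BJ)/def2-SVP, and so are the harmonic frequencies; the conditions behind a free energy are an ideal gas at 1 atm for each molecule, and 298.15 K; two molecules end as one in both reactions: translation and rotation are given up for vibration, a loss of entropy that the free energy counts and the electronic energy does not.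

The methoxycarbonyl member's reaction energy in electronic energy amounts to -67.8 kcal/mol, the trifluoroacetyl member's to -67.3 kcal/mol: too close to call, the difference being 0.5 kcal/mol.

The methoxycarbonyl member has a reaction energy of -49.5 kcal/mol in free energy, the trifluoroacetyl member one of -47.5 kcal/mol: the methoxycarbonyl member is lower in reaction energy by 2.0 kcal/mol.

On paper, the trifluoroacetyl member's reaction forwards and the methoxycarbonyl member's backwards add up to an exchange, whose energy is the trifluoroacetyl member's reaction energy less the methoxycarbonyl member's.

On going from electronic energy to free energy the reaction energy of the methoxycarbonyl member shifts by +18.3 kcal/mol, the one of the trifluoroacetyl member by +19.8 kcal/mol; the difference reads +0.5 kcal/mol in electronic energy and +2.0 kcal/mol in free energy and so changes by 1.5 kcal/mol.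

From 377 reactions of this class 570 pairs were formed and counted: 0.7 kcal/mol is the median size of a difference's change, 17.1 kcal/mol that of a reaction energy's shift; in eight pairs out of ten the change is 1.3 kcal/mol or less; of 447 pairs with a lower member in electronic energy, that member is still the lower in free energy in 418, the other one in 1, and the call is too close in 28; the pairs counted for the class include this pair.

If a pair is a new one of this class, take the difference as it stands in electronic energy and use that value in free energy: eight pairs out of ten stay within 1.3 kcal/mol; of the 447 ranked pairs the ranking survives in 418; single reaction energies are shifted at least twice as much, 17.1 kcal/mol against 0.7 kcal/mol in the median; the accuracy of the harmonic treatment is not what these counts test.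

This pair: a change of 1.5 kcal/mol in the difference, outside the 1.3 kcal/mol that covers eight pairs in ten; in electronic energy no lower member can be named, while in free energy the methoxycarbonyl member lies lower.

How often such an estimate holds was counted on some computed cases of the class; for further cases it may hold less often.

With the geometries unchanged, a better level, ωB97M-V/def2-TZVP, gives electronic reaction energies of -66.0 kcal/mol for the methoxycarbonyl member and -64.3 kcal/mol for the trifluoroacetyl member. By those values the methoxycarbonyl member has the lower reaction energy.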